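The bonds to make and to break can be read off the drawn step, `CS/[CH:2]=[CH:4]/[CH:6]=[CH2:8].CO/[CH:3]=[CH:7]/C=O>>CO[C@@H:3]1[C@H:2](SC)[CH:4]=[CH:6][CH2:8][C@H:7]1C=O`. C8-C7 forms and C2-C3 forms; these are the two new bonds. C4-C2 drops to a single bond, C8-C6 drops to a single bond and C7-C3 drops to a single bond. C6-C4 rises to a double bond. The step drawn here, read from left to right, is a Diels-Alder reaction. The product as drawn holds one ring of six atoms: C3, C2, C4, C6, C8 and C7. C2 carries the methylthio group, C3 the methoxy group and C7 the formyl group.

At the saddle point the reacting atoms form a ring of six atoms, and its shape is exo, with the formyl group s-cis to the reacting C7-C3 double bond. That saddle point and the minima on both sides were optimised at B3LYP-D3(BJ)/def2-SVP, in the gas phase. Every other level here is a single point on those structures. When I read a barrier in a paper, it is a barrier at some level. How far does the number shift for this one saddle point when the level changes? And how high is the barrier at each level?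

For the numbers below, unless something else is named, an energy here is an electronic energy at B3LYP-D3(BJ)/def2-SVP in the gas phase and a barrier is counted from the separated molecules.

Start with the dispersion term. At B3LYP-D3(BJ)/def2-SVP, in electronic energy, the D3(BJ) dispersion term lowers the barrier, counted from the separated molecules, by 13.2 kcal/mol. Next comes another functional on the same basis set. In electronic energy in the gas phase, the change from B3LYP-D3(BJ)/def2-SVP to PBE0-D3(BJ)/def2-SVP//B3LYP-D3(BJ)/def2-SVP lowers the barrier, counted from the separated molecules, by 2.2 kcal/mol. A third functional comes next, still on that basis set. In electronic energy in the gas phase, the change from B3LYP-D3(BJ)/def2-SVP to ωB97X-D/def2-SVP//B3LYP-D3(BJ)/def2-SVP raises the barrier, counted from the separated molecules, by 4.0 kcal/mol. The fourth level changes the functional and the basis set as well. In electronic energy in the gas phase, the change from B3LYP-D3(BJ)/def2-SVP to ωB97M-V/def2-TZVP//B3LYP-D3(BJ)/def2-SVP raises the barrier, counted from the separated molecules, by 6.8 kcal/mol.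

Now the barriers themselves, in the same order. The starting point is a barrier of 15.0 kcal/mol in electronic energy above the separated molecules at B3LYP-D3(BJ)/def2-SVP in the gas phase. With the dispersion term left out, the calculation gives a barrier of 28.2 kcal/mol in electronic energy above the separated molecules at B3LYP/def2-SVP//B3LYP-D3(BJ)/def2-SVP in the gas phase. The second functional comes to a barrier of 12.8 kcal/mol in electronic energy above the separated molecules at PBE0-D3(BJ)/def2-SVP//B3LYP-D3(BJ)/def2-SVP in the gas phase. The third one stands at a barrier of 19.0 kcal/mol in electronic energy above the separated molecules at ωB97X-D/def2-SVP//B3LYP-D3(BJ)/def2-SVP in the gas phase. The level with the other basis set has a barrier of 21.8 kcal/mol in electronic energy above the separated molecules at ωB97M-V/def2-TZVP//B3LYP-D3(BJ)/def2-SVP in the gas phase.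

What about the far end of the step, where the ring is closed? The level of the optimisation has a reaction energy of -34.7 kcal/mol in electronic energy between the separate, relaxed molecules of the two sides at B3LYP-D3(BJ)/def2-SVP in the gas phase. With the dispersion term left out, the step shows a reaction energy of -23.6 kcal/mol in electronic energy between the separate, relaxed molecules of the two sides at B3LYP/def2-SVP//B3LYP-D3(BJ)/def2-SVP in the gas phase. The second functional comes to a reaction energy of -44.1 kcal/mol in electronic energy between the separate, relaxed molecules of the two sides at PBE0-D3(BJ)/def2-SVP//B3LYP-D3(BJ)/def2-SVP in the gas phase. The third one stands at a reaction energy of -42.4 kcal/mol in electronic energy between the separate, relaxed molecules of the two sides at ωB97X-D/def2-SVP//B3LYP-D3(BJ)/def2-SVP in the gas phase. The level with the other basis set has a reaction energy of -36.5 kcal/mol in electronic energy between the separate, relaxed molecules of the two sides at ωB97M-V/def2-TZVP//B3LYP-D3(BJ)/def2-SVP in the gas phase.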